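The forecaster reasoned from `c1c2c([n+]([O-])on2)cc(COc2cc([CH:7]=[O:2])ccc2)c1.O=[C:1]([OH:5])[C@@H]1CCC[N:8]1[C:4]1=[CH:11]COCC1>>[N+:8]1(=[C:4]2\[C@H:11]([C@@H:7]([OH:2])c3cc(ccc3)OCc3ccc4no[n+](c4c3)[O-])COCC2)/[C@H]([C:1](=O)[O-:5])CCC1` that the enamine carbon C11 would attack the aldehyde carbon C7 while the acid on the pyrrolidine ring delivered H5 to O2. The forecaster argued that a bare alkoxide next to an iminium would be very unfavourable, so proton transfer should accompany the bond formation.

Let us read the board before we go on. The substrate carries its aldehyde, C7 double-bonded to O2, on a benzene ring. The pyranone proline enamine has two rings: the proline ring has five atoms, and the other has six, one of them oxygen. N8 belongs to the proline ring and bears C4, and C4 is double-bonded to C11. In the acid group, O5 carries H5 and is bonded to C1. On the right, C7-C11 is a new bond, O2-H5 is a new bond, and H5-O5 is lost. There N8 carries a formal plus charge and O5 a formal minus charge. C4-C11 becomes a single bond, N8-C4 rises to a double bond, and O2-C7 becomes a single bond.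

Back to the forecaster's reasoning. The forecaster thought conjugation would make the aryl aldehyde somewhat less electrophilic than an aliphatic one. It reasoned that the enamine would be a little weaker than a simple cyclohexanone enamine because of mild inductive withdrawal from the ring oxygen. Both effects should push the barrier up modestly, and internal acid catalysis should hold it down. The forecaster inferred a figure for the barrier from that balance. The forecaster judged the charged product to be poorly stabilised and pictured a fairly late transition state. The forecaster expected C7-C11 to be well advanced there. The forecaster expected the developing alkoxide to be strongly basic, so the proton should be substantially shifted. H5-O5 should be stretched beyond a normal acid bond and should come close to shared between O5 and O2.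

Now we turn to the calculation. The drawing shows an addition of a proline enamine to an aldehyde. Structures and energies are those of the neural network potential OrbMol v2. Gas-phase electronic energy is meant, measured from the two partners' complex, except where stated.

How high is the climb? We write down a barrier that comes to 12.9 kcal/mol. The blind guess of 13.0 kcal/mol for the barrier was 0.1 kcal/mol too high. For the step as a whole we note a reaction energy that comes to 3.0 kcal/mol between the two end minima. A single initial conformer lies behind the barrier.

We turn to the new carbon-carbon bond, which shows C7-C11 at 1.91 Å in the transition structure. The forecast of 1.98 Å for C7-C11 ended up 0.07 Å too long. On the board we add a C7-C11 distance of 1.59 Å at the path's product end.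

GFN2-xTB gave the bond orders, of Wiberg's kind. Across the enamine we write a C7-C11 bond order of 0.49 in the transition state, a C4-C11 bond order of 1.28 and an N8-C4 bond order of 1.41. For the two carbonyl carbons we add an O2-C7 bond order of 1.37 and an O5-C1 bond order of 1.26. Around H5 we note an O2-H5 bond order of 0.23 and an H5-O5 bond order of 0.61.

The oxygen that receives H5 shows O2-H5 measuring 1.40 Å in the transition structure and an O2-H5 distance of 1.00 Å at the product end. That leaves the bond that breaks. The acid group gives an H5-O5 separation of 0.98 Å at the path's reactant end and an H5-O5 distance of 1.07 Å in the transition structure. The forecast of 1.20 Å for H5-O5 was 0.13 Å too long. The potential approximates ωB97M-V in def2-TZVPD. To agree with DFT on steps of this kind, the energy of the saddle point was lowered by three tenths of a kcal/mol.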